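Question: for the ring contraction of `C=[C:7]1O[C:5](C)=[C:6](O)[C:4]1=[O:8]` to `C=C1OC1(C)C(O)=C=O`, what would one forecast from the structures alone for the barrier and for the geometry of the transition state, and what does the calculation give?

On seeing the structures, the forecaster thought of a shift of one carbon within a five-membered ring. The drawn structures carry that reading. In the reactant C7 bears the exocyclic methylene group and is bonded to the ring oxygen and to the carbonyl carbon C4. C5 bears the methyl group and is bonded to the same ring oxygen. C6 bears the hydroxyl group and lies between C5 and C4. In the product the C4-C7 bond breaks and the C5-C7 bond forms. C7, C5 and the ring oxygen then make a ring of three atoms, still with the methylene group on C7. C4 is left with two neighbours, C6 and O8, and is drawn as the central carbon of a ketene. The whole change, with labels, is `C=[C:7]1O[C:5](C)=[C:6](O)[C:4]1=[O:8]>>C=[C:7]1O[C:5]1(C)[C:6](O)=[C:4]=[O:8]`. The reacting atoms C7, C4, C6 and C5 form a ring of four atoms at the transition state.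

The forecaster reasoned that the product should lie high above the reactant. It reasoned that a conjugated five-membered ring would be given up for a three-membered ring with an exocyclic methylene group and for a ketene, a reactive group. In the forecaster's view the methyl and hydroxyl groups would not make up for this. The forecaster pictured a bridged transition state with C7 held between C4 and C5, and it thought that the ring would have to twist for C7 to reach C5. From both arguments it expected a very high barrier. The forecaster inferred that a transition state on the way to so high a product should look like that product. It therefore expected a late transition state, with the new bond already fairly short and the old bond considerably stretched.

Now the calculation, geometry before energy. The saddle point has a single imaginary frequency of 664i cm-1, and along the path the bonds change in one stage. The old bond starts with C4-C7 measuring 1.50 Å at the reactant end of the path, and the new bond ends with C5-C7 measuring 1.44 Å at the product end of the path. Between these two ends, the saddle point shows lengths of 1.64 Å for C5-C7 and 1.96 Å for C4-C7 at the transition state. In the motion across the saddle point, C4-C7 makes up 71% of the stretching of the two forming and breaking bonds in the imaginary mode.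

How far have the bonds changed there? For what comes next, charges are IAO charges and bond orders are Wiberg bond orders in the IAO basis, at B3LYP-D3(BJ)/def2-SVP. The calculation gives a C5-C7 bond order of 0.61 at the transition state and a C4-C7 bond order of 0.40. As a measure of position, on average the two forming and breaking bonds stand at 61% of their change in bond order. The calculation also gives a synchronicity of 0.97 at the transition state. In the ketene arm it finds a C6-C4 bond order of 1.36 at the transition state and a C4-O8 bond order of 1.87. The charges can be followed on C5, where the calculation gives C5 with a charge of 0.19 e at the reactant end of the path and then C5 with a charge of 0.26 e at the transition state.

The energies need a convention: the level is ωB97M-V/def2-TZVP//B3LYP-D3(BJ)/def2-SVP in the gas phase and the energies are given in electronic energy, unless something else is named; a barrier is counted from the minimum at the reactant end of the path. For the two ends the calculation gives a reaction energy of 52.3 kcal/mol in electronic energy between the minima at the two ends of the path at ωB97M-V/def2-TZVP//B3LYP-D3(BJ)/def2-SVP in the gas phase. For the climb to the saddle point it gives a barrier of 86.7 kcal/mol in electronic energy above the minimum at the reactant end of the path at ωB97M-V/def2-TZVP//B3LYP-D3(BJ)/def2-SVP in the gas phase.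

The verdicts can now be taken guess by guess. On the height of the climb, the blind forecast of 55.0 kcal/mol for the barrier in electronic energy above the minimum at the reactant end of the path at ωB97M-V/def2-TZVP//B3LYP-D3(BJ)/def2-SVP in the gas phase came out 31.7 kcal/mol too low. On the forming bond, the blind forecast of 1.85 Å for C5-C7 at the transition state came out 0.21 Å too long. On the breaking bond, the forecast of 2.15 Å for C4-C7 came out 0.19 Å too long. On the position along the path, the blind forecast that the transition state would be late holds: this is a late transition state.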